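Reaction for today: `[N-:4]=[N+:9]=[O:1].COC[CH:6]=[C:5](C)C>>COC[C@@H:6]1[N:4]=[N:9][O:1][C:5]1(C)C`. In the alkene, C5 carries two methyl groups, and C6 carries one hydrogen and the methoxymethyl group. The double bond joins these two carbons. In the other molecule, N4 is the terminal nitrogen, N9 the central one and O1 the oxygen end. As drawn, O1-C5 and N4-C6 are new bonds, C5-C6 drops to a single bond, and O1-N9 drops to a single bond. The product has a five-membered ring made of O1, N9, N4, C6 and C5.

As drawn, from left to right, this step is a 1,3-dipolar cycloaddition of nitrous oxide to an alkene.

The forecaster reasoned that nitrous oxide is a weak and unreactive dipole. It reasoned that such a stable linear molecule would resist bending. The forecaster expected frontier orbitals that match poorly with a simple alkene. The forecaster argued that the methyl groups on C5 would help that match somewhat. The forecaster concluded that the dipole would set the height of the barrier. Two new sigma bonds in place of two pi bonds should release energy. The forecaster thought that the weak oxygen-nitrogen bond of the ring would take back part of that gain.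

So how high is the step? For these notes, unless the sentence names something else, read every energy as electronic energy at ωB97M-V/def2-TZVP on geometries from B3LYP-D3(BJ)/def2-SVP in the gas phase and every barrier as measured from the separated molecules. The climb to the saddle point comes to a barrier of 27.4 kcal/mol at ωB97M-V/def2-TZVP//B3LYP-D3(BJ)/def2-SVP in the gas phase, in electronic energy, above the separated molecules. On that climb, the blind forecast of 29.0 kcal/mol for the barrier in electronic energy above the separated molecules at ωB97M-V/def2-TZVP//B3LYP-D3(BJ)/def2-SVP in the gas phase came out 1.6 kcal/mol too high, which counts as a hit.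

Now the same saddle point in other kinds of energy. With zero-point energy, the figure is a barrier of 28.3 kcal/mol at ωB97M-V/def2-TZVP//B3LYP-D3(BJ)/def2-SVP in the gas phase, in electronic energy with zero-point energy, above the separated molecules. The enthalpy of activation is the heat content of the saddle point minus that of the separated molecules, with vibrational and thermal terms included. In enthalpy, the step shows a barrier of 27.5 kcal/mol at ωB97M-V/def2-TZVP//B3LYP-D3(BJ)/def2-SVP in the gas phase, in enthalpy, above the separated molecules. Free energy comes next, with a barrier of 39.7 kcal/mol at ωB97M-V/def2-TZVP//B3LYP-D3(BJ)/def2-SVP in the gas phase, in free energy (harmonic, 1 atm), above the separated molecules. Treating the low modes differently leaves a barrier of 39.8 kcal/mol at ωB97M-V/def2-TZVP//B3LYP-D3(BJ)/def2-SVP in the gas phase, in free energy (low modes after Grimme, 1 atm), above the separated molecules. Changing the standard state gives a barrier of 37.9 kcal/mol at ωB97M-V/def2-TZVP//B3LYP-D3(BJ)/def2-SVP in the gas phase, in free energy (harmonic, 1 M), above the separated molecules. Making both changes gives a barrier of 37.9 kcal/mol at ωB97M-V/def2-TZVP//B3LYP-D3(BJ)/def2-SVP in the gas phase, in free energy (low modes after Grimme, 1 M), above the separated molecules.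

Next, the level of theory. Level after level on the same structures (the saddle point and the minima on both sides, from B3LYP-D3(BJ)/def2-SVP), the barrier in electronic energy above the separated molecules in the gas phase reads 21.3 kcal/mol at B3LYP-D3(BJ)/def2-SVP, 26.0 kcal/mol at B3LYP/6-31G(d), 24.8 kcal/mol at M06-2X/6-31G(d), 30.4 kcal/mol at M06-2X/def2-TZVP and 27.4 kcal/mol at ωB97M-V/def2-TZVP. Now the shifts, one at a time. First, from B3LYP-D3(BJ)/def2-SVP to B3LYP/6-31G(d)//B3LYP-D3(BJ)/def2-SVP the barrier, counted from the separated molecules, rises by 4.7 kcal/mol; both barriers are in electronic energy in the gas phase. Then, from B3LYP-D3(BJ)/def2-SVP to M06-2X/6-31G(d)//B3LYP-D3(BJ)/def2-SVP the barrier, counted from the separated molecules, rises by 3.5 kcal/mol; both barriers are in electronic energy in the gas phase. And from B3LYP-D3(BJ)/def2-SVP to M06-2X/def2-TZVP//B3LYP-D3(BJ)/def2-SVP the barrier, counted from the separated molecules, rises by 9.1 kcal/mol; both barriers are in electronic energy in the gas phase.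

Where does the step lead? The path delivers a -12.9 kcal/mol reaction energy at ωB97M-V/def2-TZVP//B3LYP-D3(BJ)/def2-SVP in the gas phase, in electronic energy, between the minima at the two ends of the path. It also shows a -6.0 kcal/mol reaction energy at B3LYP-D3(BJ)/def2-SVP in the gas phase, in electronic energy, between the minima at the two ends of the path. The step has a -16.3 kcal/mol reaction energy at ωB97M-V/def2-TZVP//B3LYP-D3(BJ)/def2-SVP in the gas phase, in electronic energy, between the separate, relaxed molecules of the two sides. The blind forecast of -17.0 kcal/mol for the reaction energy in electronic energy between the separate, relaxed molecules of the two sides at ωB97M-V/def2-TZVP//B3LYP-D3(BJ)/def2-SVP in the gas phase came out 0.7 kcal/mol too low, which counts as a hit.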